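In `c1csc([C:1]#[N+:9][O-:6])c1.C[C:5]1=[CH:7]CCC1=O>>C[C@:5]12C(=O)CC[C@H:7]1[C:1](c1cccs1)=[N:9][O:6]2`, look at what stands on the reacting atoms, and do it with me. C1 carries a thiophene ring and is bound to N9, which carries O6. On the other partner, C5 carries a methyl group and stands next to the ketone group, while C7 carries one hydrogen and a ring methylene. That ring has five atoms as drawn.

What has to happen? Two new bonds are needed: C1-C7 forms and O6-C5 forms, while C7-C5 drops to a single bond and C1-N9 drops from a triple to a double bond. At the transition state the reacting atoms C1, N9, O6, C5 and C7 form a ring of five atoms. As drawn, from left to right, this step is a 1,3-dipolar cycloaddition of a nitrile oxide to an alkene.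

How high is the barrier of this step? And which number do you mean when you say "the barrier"? One convention to begin with: what follows is electronic energy at ωB97M-V/def2-TZVP on geometries from B3LYP-D3(BJ)/def2-SVP in the gas phase, with each barrier counted from the separated molecules, wherever nothing else is named. On that footing the calculation gives a barrier that comes to 14.3 kcal/mol in electronic energy above the separated molecules at ωB97M-V/def2-TZVP//B3LYP-D3(BJ)/def2-SVP in the gas phase.

Now walk up the ladder of energies with me. The next rung is a barrier that comes to 14.9 kcal/mol in electronic energy with zero-point energy above the separated molecules at ωB97M-V/def2-TZVP//B3LYP-D3(BJ)/def2-SVP in the gas phase. What about enthalpy? There you find a barrier that comes to 14.6 kcal/mol in enthalpy above the separated molecules at ωB97M-V/def2-TZVP//B3LYP-D3(BJ)/def2-SVP in the gas phase. And free energy? Here you meet a barrier that comes to 26.9 kcal/mol in free energy (harmonic, 1 atm) above the separated molecules at ωB97M-V/def2-TZVP//B3LYP-D3(BJ)/def2-SVP in the gas phase. Give the low modes their own treatment and you have a barrier that comes to 28.3 kcal/mol in free energy (low modes after Grimme, 1 atm) above the separated molecules at ωB97M-V/def2-TZVP//B3LYP-D3(BJ)/def2-SVP in the gas phase.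

A standard state is the reference concentration at which each dissolved species is counted when its free energy is quoted. With that reference, the harmonic treatment shows a barrier that comes to 25.0 kcal/mol in free energy (harmonic, 1 M) above the separated molecules at ωB97M-V/def2-TZVP//B3LYP-D3(BJ)/def2-SVP in the gas phase. The treatment of the low modes shows a barrier that comes to 26.4 kcal/mol in free energy (low modes after Grimme, 1 M) above the separated molecules at ωB97M-V/def2-TZVP//B3LYP-D3(BJ)/def2-SVP in the gas phase.

What if you keep the geometries and change the level? The barrier in electronic energy above the separated molecules in the gas phase, always with the saddle point and the minima on both sides as optimised at B3LYP-D3(BJ)/def2-SVP, comes to 8.9 kcal/mol at B3LYP-D3(BJ)/def2-SVP, 17.4 kcal/mol at B3LYP/6-31G(d), 12.5 kcal/mol at PBE0-D3(BJ)/def2-TZVP, 15.0 kcal/mol at ωB97X-D/6-311+G(d,p) and 14.3 kcal/mol at ωB97M-V/def2-TZVP. Set against the geometry's own level, in electronic energy in the gas phase, the change from B3LYP-D3(BJ)/def2-SVP to B3LYP/6-31G(d)//B3LYP-D3(BJ)/def2-SVP raises the barrier, counted from the separated molecules, by 8.5 kcal/mol. In the same way, in electronic energy in the gas phase, the change from B3LYP-D3(BJ)/def2-SVP to PBE0-D3(BJ)/def2-TZVP//B3LYP-D3(BJ)/def2-SVP raises the barrier, counted from the separated molecules, by 3.6 kcal/mol. Finally, in electronic energy in the gas phase, the change from B3LYP-D3(BJ)/def2-SVP to ωB97X-D/6-311+G(d,p)//B3LYP-D3(BJ)/def2-SVP raises the barrier, counted from the separated molecules, by 6.1 kcal/mol.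

Where does the step lead? The path has a reaction energy that comes to -40.4 kcal/mol in electronic energy between the minima at the two ends of the path at ωB97M-V/def2-TZVP//B3LYP-D3(BJ)/def2-SVP in the gas phase. It also has a reaction energy that comes to -30.6 kcal/mol in electronic energy between the minima at the two ends of the path at B3LYP-D3(BJ)/def2-SVP in the gas phase.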